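Start with the substituents in `CCC[C:7](CCC)=[C:6]=O.C[C:9]#[CH:4]>>CCC[C:7]1(CCC)[C:6](=O)[C:9](C)=[CH:4]1`: C7 carries two propyl groups, C6 carries the oxygen, C9 carries a methyl group and C4 carries one hydrogen.

The step drawn here, read from left to right, is a [2+2] cycloaddition of a ketene with an alkyne to a cyclobutenone.

On the left stand two separate molecules. The first is the ketene, in which C7 is double-bonded to C6 and C6 is double-bonded to the oxygen. The second is propyne, the alkyne, in which C9 and C4 share a triple bond and C4 is the terminal carbon. On the right stands one molecule, the cyclobutenone, a ring of four carbons that holds a ketone group and one carbon-carbon double bond.

Two bonds are new on the product side. C7-C4 forms between the propyl-bearing ketene carbon and the terminal alkyne carbon. C6-C9 forms between the central ketene carbon and the methyl-bearing alkyne carbon. C7-C6 drops to a single bond, and C7 becomes a ring carbon with four bonds to carbon. C9-C4 is a triple bond on the left and a double bond on the right. No connection between two atoms is lost outright.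

The class is one in which two molecules become one; geometries, harmonic frequencies and energies are all computed at B3LYP-D3(BJ)/def2-SVP in the gas phase; for both reaction energies the reactant side's energy is taken off the product side's: a difference between the separate, relaxed molecules of the two sides; 298.15 K, every species an ideal gas at 1 atm.

This step's reaction energy is -43.7 kcal/mol in electronic energy and -28.5 kcal/mol in free energy: a correction of +15.2 kcal/mol.

The entropy term alone comes to +12.5 kcal/mol: the product is one molecule where two moved and turned freely, and that motion is now vibration; the remaining +2.7 kcal/mol of the correction comes from zero-point energy and thermal enthalpy.

Taking every class together, over 22,021 computed steps in which two molecules become one, none larger than 28 non-hydrogen atoms, the median correction is +18.1 kcal/mol, four in five from +16.1 kcal/mol to +19.7 kcal/mol; for a similar step of a class not counted here: add 18.1 kcal/mol to its electronic reaction energy; margin 2.0 kcal/mol. That margin comes from the classes counted, most of them cycloadditions, and does not hold for every class: many steps that join two molecules add only about 15 kcal/mol.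

The 76 steps counted for this class have their median correction at +15.9 kcal/mol, and four in five of the corrections lie between +15.0 kcal/mol and +17.3 kcal/mol; this step lies inside that range.

For a further step of the class: add 15.9 kcal/mol to its electronic reaction energy to obtain the one in free energy; margin 1.4 kcal/mol, as far as that range reaches from the median; what the margin covers is the correction's spread, not the error of a reaction energy.

Here the rule by the count of molecules yields -25.6 kcal/mol and the calculation -28.5 kcal/mol: a gap of 2.9 kcal/mol, outside that rule's margin of 2.0 kcal/mol.

By the class's median, -43.7 kcal/mol plus 15.9 kcal/mol, the estimate for this step is -27.8 kcal/mol: a gap of 0.7 kcal/mol to the computed -28.5 kcal/mol, inside the class's margin of 1.4 kcal/mol; of the two the class's rule lands nearer.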